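`COC[C:4](COC)=[S+:6][O-:7].C[C:8]#[CH:5]`

Look at the two bonds you have to make, C4-C5 and O7-C8, in this reaction: `COC[C:4](COC)=[S+:6][O-:7].C[C:8]#[CH:5]>>COC[C:4]1(COC)[S:6][O:7][C:8](C)=[CH:5]1`. The step drawn here, read from left to right, is a 1,3-dipolar cycloaddition of a sulfine (a thiocarbonyl oxide) to an alkyne. What is each molecule? On the left stands the sulfine `COC[C:4](COC)=[S+:6][O-:7]`: C4 is double-bonded to S6, S6 carries the formal plus charge, and O7, bonded to S6, carries the formal minus charge. C4 bears two methoxymethyl groups and no hydrogen. The alkyne `[CH:5]#[C:8]C` is propyne: C5 is its terminal carbon and bears one hydrogen, and C8 bears the methyl group. On the right stands `COC[C:4]1(COC)[CH:5]=[C:8](C)[O:7][S:6]1`, a neutral five-membered ring with the atoms C4, S6, O7, C8 and C5 in that order. What is new there? C4-C5 forms between the sulfine carbon and the hydrogen-bearing alkyne carbon, and O7-C8 forms between the sulfine oxygen and the methyl-bearing alkyne carbon. And what has to be broken? As drawn, no bond breaks outright. C4-S6 drops to a single bond. C5-C8, triple in the alkyne, is a double bond in the ring. You see both formal charges gone from S6 and O7. By reaction energy is meant the difference between the separate, relaxed molecules of the two sides; all energies are electronic energies in the gas phase; one set of geometries, optimised at B3LYP-D3(BJ)/def2-SVP, serves both levels. From B3LYP-D3(BJ)/def2-SVP to ωB97M-V/def2-TZVP this step's reaction energy goes from -66.3 kcal/mol to -55.7 kcal/mol, a shift of +10.6 kcal/mol. In this class, with 679 steps counted, the median shift is +11.6 kcal/mol, with eight of ten between +9.0 kcal/mol and +13.7 kcal/mol; this step is among those counted and lies inside that span. As to a further step of the class, add 11.6 kcal/mol to the value at B3LYP-D3(BJ)/def2-SVP, and the result estimates its reaction energy at ωB97M-V/def2-TZVP, give or take 2.6 kcal/mol, that span's farthest reach from its median; it is the shift's spread that the margin measures: how near either level comes to the true value is another matter. This step by the rule: -66.3 kcal/mol plus 11.6 kcal/mol comes to -54.7 kcal/mol; at ωB97M-V/def2-TZVP the calculation gives -55.7 kcal/mol, a gap of 1.0 kcal/mol, inside the margin.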